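The nitrone `COC(=O)C[N+:1](=[CH2:4])[O-:7]` has O7 and an unsubstituted methylene end, C4, on N1, and N1 also carries a methylene group bearing the ester group. The alkyne `COCC[C:6]#[CH:3]` has a hydrogen on its terminal carbon C3, while C6 carries a chain that ends in a methoxy group. The two molecules combine as `COC(=O)C[N+:1](=[CH2:4])[O-:7].COCC[C:6]#[CH:3]>>COCC[C:6]1=[CH:3][CH2:4][N:1](CC(=O)OC)[O:7]1`. As drawn, from left to right, this step is a 1,3-dipolar cycloaddition of a nitrone to an alkyne. Two bonds form, C4-C3 and O7-C6. C4-N1 drops to a single bond, and the triple bond C3-C6 stands as a double bond in the product. The product holds a ring of five atoms.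

The forecaster reasoned that the saturated ether chain would leave the alkyne unactivated. It reasoned that the remote ester would lower the nitrone energy levels only slightly. The forecaster judged both partners modest in reactivity and expected a barrier to match. The forecaster reasoned that turning the alkyne pi bond and the nitrone pi system into two sigma bonds should be strongly favourable. It expected the weak nitrogen-oxygen bond and mild eclipsing in the ring to temper that gain.

How high the saddle point stands is the first question. Unless something else is named, an energy here is an electronic energy at ωB97M-V/def2-TZVP on geometries from B3LYP-D3(BJ)/def2-SVP in the gas phase and a barrier is counted from the separated molecules. The calculation gives a barrier of 9.5 kcal/mol above the separated molecules, in electronic energy at ωB97M-V/def2-TZVP//B3LYP-D3(BJ)/def2-SVP in the gas phase. As to the height of the climb, the blind forecast of 16.0 kcal/mol for the barrier in electronic energy above the separated molecules at ωB97M-V/def2-TZVP//B3LYP-D3(BJ)/def2-SVP in the gas phase was 6.5 kcal/mol too high.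

Across the levels of theory, keeping the structures of the saddle point and of the minima on both sides as B3LYP-D3(BJ)/def2-SVP gave them, the barrier in electronic energy above the separated molecules in the gas phase is 2.5 kcal/mol at B3LYP-D3(BJ)/def2-SVP, 9.2 kcal/mol at B3LYP-D3(BJ)/def2-TZVP, 8.6 kcal/mol at M06-2X/6-311+G(d,p), 2.2 kcal/mol at PBE0-D3(BJ)/def2-SVP and 9.5 kcal/mol at ωB97M-V/def2-TZVP. Each alternative can then be set against the level of the geometries. In the first comparison, set against B3LYP-D3(BJ)/def2-SVP, B3LYP-D3(BJ)/def2-TZVP//B3LYP-D3(BJ)/def2-SVP raises the barrier, counted from the separated molecules, by 6.7 kcal/mol; both barriers are in electronic energy in the gas phase. In the second, set against B3LYP-D3(BJ)/def2-SVP, M06-2X/6-311+G(d,p)//B3LYP-D3(BJ)/def2-SVP raises the barrier, counted from the separated molecules, by 6.1 kcal/mol; both barriers are in electronic energy in the gas phase. In the third, set against B3LYP-D3(BJ)/def2-SVP, PBE0-D3(BJ)/def2-SVP//B3LYP-D3(BJ)/def2-SVP moves the barrier, counted from the separated molecules, by 0.3 kcal/mol: the two values count as about the same; both barriers are in electronic energy in the gas phase.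

Continuum solvent models come last, two for each of two solvents. In the first pair, at B3LYP-D3(BJ)/def2-SVP, in electronic energy, a conductor-like polarizable continuum model of acetonitrile in place of the gas phase raises the barrier, counted from the separated molecules, by 5.4 kcal/mol, while at B3LYP-D3(BJ)/def2-SVP, in electronic energy, the SMD (solvation model based on density) continuum model of acetonitrile in place of the gas phase raises the barrier, counted from the separated molecules, by 5.0 kcal/mol. In the second pair, at B3LYP-D3(BJ)/def2-SVP, in electronic energy, a conductor-like polarizable continuum model of toluene in place of the gas phase raises the barrier, counted from the separated molecules, by 3.0 kcal/mol, while at B3LYP-D3(BJ)/def2-SVP, in electronic energy, the SMD (solvation model based on density) continuum model of toluene in place of the gas phase raises the barrier, counted from the separated molecules, by 3.0 kcal/mol.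

The remaining question is where the step leads. On the energy of the whole step, the blind forecast of -38.0 kcal/mol for the reaction energy in electronic energy between the separate, relaxed molecules of the two sides at ωB97M-V/def2-TZVP//B3LYP-D3(BJ)/def2-SVP in the gas phase was 16.7 kcal/mol too high. The step has a -54.7 kcal/mol reaction energy between the separate, relaxed molecules of the two sides, in electronic energy at ωB97M-V/def2-TZVP//B3LYP-D3(BJ)/def2-SVP in the gas phase. The path has a -47.4 kcal/mol reaction energy between the minima at the two ends of the path, in electronic energy at ωB97M-V/def2-TZVP//B3LYP-D3(BJ)/def2-SVP in the gas phase. The path also has a -45.6 kcal/mol reaction energy between the minima at the two ends of the path, in electronic energy at B3LYP-D3(BJ)/def2-SVP in the gas phase.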